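`C[C:3]#[C:6]C.CC(=O)OC[S:9][OH:7]`

Which bonds have to be made and broken among C3, C6, S9, O7 and H7 in `C[C:3]#[C:6]C.CC(=O)OC[S:9][OH:7]>>CC(=O)OC[S@:9](/[C:6](C)=[CH:3]/C)=[O:7]`?

The step drawn here, read from left to right, is a syn addition of a sulfenic acid to an alkyne over five centres, giving the vinyl sulfoxide.

C3-H7 and C6-S9 are new on the product side, and O7-H7 is gone. C3-C6, the triple bond of the alkyne, is drawn as a double bond in the product.

What are the two molecules on the left? In the alkyne, C3 and C6 are joined by the triple bond, and each carries a methyl group. In the sulfenic acid, S9 carries O7, and O7 carries H7. On its other side, S9 is bonded to a methylene carbon, whose oxygen belongs to an acetate ester.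

What stands on the right? One molecule holds every atom of both partners. C6 bears S9 and a methyl group, while C3 bears the former H7 and a methyl group. H7 and S9 are drawn cis across the double bond, and the two methyl groups are also cis to each other. S9 is a stereocentre as drawn, with three partners: C6, the methylene carbon and O7, which is now doubly bonded to it.

All energies are electronic energies in the gas phase; a reaction energy is the difference between the separate, relaxed molecules of the two sides; both levels are run on one set of geometries, from B3LYP-D3(BJ)/def2-SVP.

This step's reaction energy is -17.5 kcal/mol at B3LYP-D3(BJ)/def2-SVP and -24.1 kcal/mol at B3LYP-D3(BJ)/def2-TZVP; the shift is -6.6 kcal/mol.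

Over 289 counted steps of this class, the median shift is -5.9 kcal/mol and eight of ten fall between -6.6 kcal/mol and -4.5 kcal/mol; this step, one of those counted, lies at the lower end of that span.

For a further step of this class, its reaction energy at B3LYP-D3(BJ)/def2-SVP less 5.9 kcal/mol stands for the one at B3LYP-D3(BJ)/def2-TZVP, with a margin of 1.4 kcal/mol, that span's farthest reach from its median; the margin tells how well the one level can stand in for the other in this class, not how accurate either is.

On this step: -17.5 kcal/mol less 5.9 kcal/mol gives -23.4 kcal/mol; at B3LYP-D3(BJ)/def2-TZVP the calculation gives -24.1 kcal/mol; the two values lie 0.7 kcal/mol apart, inside the margin.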